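Start with the groups in `CN(C)C(=O)[C:8](/[CH:7]=[N:2]/C)=[N+:3]=[N-:5]>>CN(C)C(=O)[c:8]1[cH:7][n:2](C)[n:5][n:3]1`: C8 carries a dimethylamide group through its carbonyl carbon, C7 carries a hydrogen, and N2 carries a methyl group. The step drawn here, read from left to right, is a ring closure of an alpha-diazoimine to a 1,2,3-triazole.

Reactant, atom by atom, for my own later use. C8 has three neighbours: the amide carbonyl carbon, C7 and N3. The diazo unit runs from C8 through N3 to the end atom N5, drawn with a double bond on each link, a formal plus on N3 and a formal minus on N5. The imine part is C7 doubly bonded to N2, and C7 is singly bonded to C8. Reading along the chain gives N5, N3, C8, C7, N2: five atoms in a row, with a nitrogen at each end. The two ends are what have to meet.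

Bond changes, as drawn. One bond forms: N2-N5, and it closes the ring. No bond breaks. N2-C7 drops to a single bond. C7-C8 rises to a double bond and C8-N3 drops to a single bond when the ring is written with localised bonds. N3 and N5 stay bonded to each other.

The product has a five-membered ring made of C8, C7, N2, N5 and N3, with three nitrogens in sequence. N2 now bears its methyl group, C7 and N5. C7 still bears its hydrogen, and C8 still bears the dimethylamide group, whose carbonyl and two methyl groups are untouched. The formal plus and minus are gone, and the product is drawn with no charges at all.

Barriers from the reactant at its lowest located minimum, in electronic energy, in the gas phase, on geometries optimised at B3LYP-D3(BJ)/def2-SVP. From M06-2X/def2-TZVP to ωB97M-V/def2-TZVP this step's barrier goes from 10.5 kcal/mol to 8.4 kcal/mol: by -2.1 kcal/mol. Eight of ten of the 64 steps of its class computed alike show a move between -3.0 kcal/mol and -1.9 kcal/mol, with a median of -2.4 kcal/mol: this step lies inside that span. For a next step of this class computed alike: add the class's median to the barrier at M06-2X/def2-TZVP and allow for 0.6 kcal/mol: so near the sum came to the barrier at ωB97M-V/def2-TZVP in eight of ten or more of these steps. For this step too the sum came within the allowance: 8.1 kcal/mol, 0.3 kcal/mol from its barrier at ωB97M-V/def2-TZVP.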